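`[BH3-:7][NH3+:5].CCC[N:2]=[C:8](C)C`

H5-N2 and H7-C8 form and H5-N5 and B7-H7 break in the reaction `[BH3-:7][NH3+:5].CCC[N:2]=[C:8](C)C>>[BH2:7][NH2:5].CCC[NH:2][CH:8](C)C`. As drawn, from left to right, this step is a transfer of two hydrogens from an amine borane to an imine. In the amine borane, B7 and N5 are bonded to each other; B7, with a formal negative charge, carries three hydrogens including H7, and N5, with a formal positive charge, carries three hydrogens including H5. The imine has a propyl group on N2 and two methyl groups on C8. H5 passes from N5 to N2, H7 passes from B7 to C8, and C8-N2 drops to a single bond. In the product amine, N2 bears the former H5, the propyl group and C8, and C8 bears the former H7 and both methyl groups. In the other product, B7 and N5 each carry two hydrogens and neither has a formal charge. Nothing was optimised in a solvent model: the gas-phase geometries are kept, and the energy in such a model is computed on them as they are; every barrier is taken from the separated molecules; all barriers rest on electronic energies from B3LYP-D3(BJ)/def2-SVP. This step has a barrier of 3.8 kcal/mol in the gas phase and one of 9.3 kcal/mol in a conductor-like polarizable continuum model of toluene: a change of +5.5 kcal/mol. Looking at all 117 counted steps of this class, a median shift of +5.2 kcal/mol is found, and a span of +3.7 kcal/mol to +6.1 kcal/mol for eight of ten; this step, itself counted, lies within that span. Should a further step of the class come up, its barrier in the gas phase plus 5.2 kcal/mol stands for the one in the conductor-like model of toluene; the margin on that is 1.5 kcal/mol, the farthest that the span runs from its median; what the margin covers is the shift's spread among the counted steps, not a model's error. On the present step 3.8 kcal/mol plus 5.2 kcal/mol comes out at 9.0 kcal/mol, beside 9.3 kcal/mol computed in the conductor-like model of toluene; the gap, 0.3 kcal/mol, lies inside the margin; had nothing been added, 5.5 kcal/mol would lie between the two. This step's gas-phase barrier is better taken from ωB97M-V/def2-TZVP, which on the same geometries gives 11.1 kcal/mol.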